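`C[C@H:2]1[O:6][C:7](=O)[CH2:9][CH:8]=[C:5]1C1CC1`

A methyl group and one hydrogen sit on C2, and a cyclopropyl group sits on the neighbouring alkene carbon C5; the step as drawn is `C[C@H:2]1[O:6][C:7](=O)[CH2:9][CH:8]=[C:5]1C1CC1>>C/[CH:2]=[C:5](\C1CC1)[CH:8]=[CH2:9].O=[C:7]=[O:6]`. As drawn, from left to right, this step is a retro-hetero-Diels-Alder loss of carbon dioxide from a 3,6-dihydro-2-pyranone to a diene. The reactant is a six-membered ring of C2, O6, C7, C9, C8 and C5. C2 is a stereocentre joined to O6 and C5. C7 is the carbonyl carbon of the ring ester: it carries an exocyclic oxygen and is joined to O6 and to the methylene carbon C9. C8 bears one hydrogen and is double-bonded to C5. Of the two products, one is carbon dioxide, built from C7, O6 and the exocyclic oxygen. The other is a conjugated diene with the carbon chain C2, C5, C8, C9, drawn with the methyl and cyclopropyl groups cis to each other. The C9-C7 bond breaks and the C2-O6 bond breaks. C5-C2 rises to a double bond, C9-C8 rises to a double bond, O6-C7 rises to a double bond, and C8-C5 drops to a single bond. Nothing was optimised in a solvent model: the gas-phase geometries are kept, and the energy in such a model is computed on them as they are; the zero of every barrier is the reactant at its lowest located minimum; one level serves throughout, B3LYP-D3(BJ)/def2-SVP, and the energies are electronic. In the gas phase this step's barrier is 37.5 kcal/mol; in a conductor-like polarizable continuum model of toluene it is 36.3 kcal/mol; the shift with the change of medium is -1.2 kcal/mol. Across the 493 steps counted in this class, a median shift of -1.2 kcal/mol is found, and a span of -2.2 kcal/mol to -0.4 kcal/mol for eight of ten; this step belongs to those counted and lies within that span. If a further step of this class is in question, the class's rule gives that step's barrier in the conductor-like model of toluene as the one in the gas phase less 1.2 kcal/mol, plus or minus 1.0 kcal/mol, the farthest that the span runs from its median; the margin takes up the spread of the shift: how near a continuum model comes to a real solvent is another matter; more than half of the median shift is margin here (1.0 kcal/mol of 1.2 kcal/mol): the direction carries to a further step, the size much less so. Put to this step, the rule gives 37.5 kcal/mol less 1.2 kcal/mol, or 36.3 kcal/mol: to the tenth the barrier computed in the conductor-like model of toluene; with nothing taken off the gap would be 1.2 kcal/mol.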